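Let us start with what the forecaster had in front of it: the structures, the bonds that change, the level, the medium and the question asked, and no number from the calculation. We put the step on the board as it was drawn for it: `C=[C:6]1C[C:2](O)=[C:7](C)[O:5]1>>C=[C:6]1C[C:2]1(O)[C:7](C)=[O:5]`.

Let us read it slowly, beginning on the left. The ring has five atoms: O5, C6, a ring methylene carbon, C2 and C7. C6 carries an exocyclic methylene group, C2 carries the hydroxy group, C7 carries a methyl group, and C2 and C7 are joined by a double bond. On the right the ring has three atoms: C2, C6 and the same methylene carbon, which stays bonded to both of them. C2 now holds the hydroxy group and an acetyl group, and the oxygen of that acetyl group is O5. The exocyclic methylene group is drawn unchanged on both sides. So C2-C6 forms, C6-O5 breaks, C7-O5 rises to a double bond and C2-C7 drops to a single bond.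

Now for the reasoning that came from these drawings alone. The forecaster pictured C6 moving from O5 to C2 in a shift across the enol unit. The forecaster judged that such a shift would be geometrically awkward, since it must also close the small ring. The forecaster argued that the alkene on C6 would give only modest help as the carbon-oxygen bond stretches. The hydroxy group on C2 and the methyl group on C7 should likewise give modest help, by making O5 a reasonable leaving partner. The forecaster reasoned its way from these points to a number for the barrier. The forecaster also reasoned that the step would run uphill, because the small ring would cost more than the new carbonyl would repay. From that it expected a late transition state resembling the product. The carbon-oxygen bond to C6 should then be well stretched, and the forming C2-C6 bond should already be fairly short.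

Now we turn to the calculation. Before any energy goes on the board, the level is ωB97M-V/def2-TZVP//B3LYP-D3(BJ)/def2-SVP in the gas phase and the energies are given in electronic energy, unless something else is named; a barrier is counted from the minimum at the reactant end of the path.

How high is the saddle? In the calculation, keeping the structures of the saddle point and of the minima on both sides as B3LYP-D3(BJ)/def2-SVP gave them, the barrier in electronic energy above the minimum at the reactant end of the path in the gas phase is 66.7 kcal/mol at B3LYP-D3(BJ)/def2-SVP, 72.9 kcal/mol at M06-2X/def2-TZVP and 71.2 kcal/mol at ωB97M-V/def2-TZVP. The blind forecast of 48.0 kcal/mol for the barrier in electronic energy above the minimum at the reactant end of the path at ωB97M-V/def2-TZVP//B3LYP-D3(BJ)/def2-SVP in the gas phase lies 23.2 kcal/mol under the calculated value.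

What lies between the two ends of the path? The path runs in one stage.

We go to the geometry next, and we take the new bond to begin with. The optimised structures have a C2-C6 distance of 1.48 Å at the product end of the path, and the saddle point has a C2-C6 distance of 2.16 Å at the transition state. The forecast of 2.05 Å for C2-C6 is 0.11 Å shorter than the calculated value and counts as a hit.

The bond that breaks is the other one to measure. The reactant has a C6-O5 distance of 1.38 Å at the reactant end of the path, and the saddle point has a C6-O5 distance of 2.31 Å at the transition state. The forecast of 2.15 Å for C6-O5 is 0.16 Å shorter than the calculated value.

For the next question, how far each bond has come, the charges are IAO charges and the bond orders are of Wiberg's kind, in the IAO basis, at B3LYP-D3(BJ)/def2-SVP. The saddle point carries a C2-C6 bond order of 0.32 at the transition state and a C6-O5 bond order of 0.26. Around C7 the same structure has a C7-O5 bond order of 1.50 and a C2-C7 bond order of 1.30.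

We write the charges atom by atom, each with its reactant value beside it. O5 carries -0.31 e on O5 at the reactant end of the path and -0.49 e on O5 at the transition state. C6 carries 0.21 e on C6 at the reactant end of the path and 0.15 e on C6 at the transition state. C2 carries 0.14 e on C2 at the reactant end of the path and 0.05 e on C2 at the transition state.

Now we place the saddle along the path. C2-C6 stands at 34% of its change in bond order, and C6-O5 stands at 77% of its change in bond order. C6-O5 is further along than C2-C6 at the transition state. On average the two forming and breaking bonds stand at 55% of their change in bond order at the transition state. The blind forecast that the transition state would be late does not hold: this is a central transition state.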